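The ring of atoms in which the bonds change holds five members at the saddle point of this step, `C[S@@:6]([CH2:4][C:2](C(=O)C(F)(F)F)=[CH2:9])=[O:3]>>C[S:6][O:3][CH2:9][C:2](C(=O)C(F)(F)F)=[CH2:4]`: S6, O3, C9, C2 and C4. In the reactant, S6 carries a methyl group, the methylene carbon C4 and a double bond to O3. C4 is joined to C2, and C2 bears a carbonyl group with the trifluoromethyl group on it, as well as a double bond to the terminal methylene carbon C9. Reading across to the product, C9-O3 forms and C4-S6 breaks. C2-C4 rises to a double bond, C9-C2 drops to a single bond, and S6-O3 drops to a single bond. In the product, S6 holds the methyl group and O3, and O3 holds C9. As drawn, from left to right, this step is a [2,3]-sigmatropic rearrangement of an allylic sulfoxide or selenoxide (the Mislow-Evans type).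

The saddle point and the minima on both sides were optimised at B3LYP-D3(BJ)/def2-SVP, and every other level here is a single point on those geometries. How high is the barrier of this one saddle point at each of those levels, and how far does each level stand from the level of the geometry? What energy separates the two sides at each level? Throughout, the level is B3LYP-D3(BJ)/def2-SVP in the gas phase and the energies are given in electronic energy, unless something else is named; a barrier is counted from the reactant at its lowest located minimum.

The shifts come before the barriers themselves. Start from the dispersion term: at B3LYP-D3(BJ)/def2-SVP, in electronic energy, the D3(BJ) dispersion term moves the barrier, counted from the reactant at its lowest located minimum, by 0.9 kcal/mol, which counts as about the same. A different functional with a different basis set is the next level: going from B3LYP-D3(BJ)/def2-SVP to M06-2X/6-311+G(d,p)//B3LYP-D3(BJ)/def2-SVP, in electronic energy in the gas phase, raises the barrier, counted from the reactant at its lowest located minimum, by 3.6 kcal/mol. A different functional on the basis set of the geometry's own level is the next case: going from B3LYP-D3(BJ)/def2-SVP to PBE0-D3(BJ)/def2-SVP//B3LYP-D3(BJ)/def2-SVP, in electronic energy in the gas phase, moves the barrier, counted from the reactant at its lowest located minimum, by 0.9 kcal/mol, which counts as about the same. Another functional on that same basis set comes next: going from B3LYP-D3(BJ)/def2-SVP to ωB97X-D/def2-SVP//B3LYP-D3(BJ)/def2-SVP, in electronic energy in the gas phase, raises the barrier, counted from the reactant at its lowest located minimum, by 3.5 kcal/mol. The last level joins that functional to a different basis set: going from B3LYP-D3(BJ)/def2-SVP to ωB97X-D/def2-TZVP//B3LYP-D3(BJ)/def2-SVP, in electronic energy in the gas phase, raises the barrier, counted from the reactant at its lowest located minimum, by 8.4 kcal/mol.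

What, then, are the barriers themselves? With the saddle point and the minima on both sides kept as optimised at B3LYP-D3(BJ)/def2-SVP, the barrier in electronic energy above the reactant at its lowest located minimum in the gas phase comes to 11.2 kcal/mol at B3LYP-D3(BJ)/def2-SVP, 10.3 kcal/mol at B3LYP/def2-SVP, 14.8 kcal/mol at M06-2X/6-311+G(d,p), 12.1 kcal/mol at PBE0-D3(BJ)/def2-SVP, 14.7 kcal/mol at ωB97X-D/def2-SVP and 19.6 kcal/mol at ωB97X-D/def2-TZVP.

Now the reaction energies, in the same order of levels. For the step from the reactant to the product, the calculation has a reaction energy of -8.8 kcal/mol in electronic energy between the separate, relaxed molecules of the two sides at B3LYP-D3(BJ)/def2-SVP in the gas phase. Beside it stand a reaction energy of -12.5 kcal/mol in electronic energy between the separate, relaxed molecules of the two sides at B3LYP/def2-SVP//B3LYP-D3(BJ)/def2-SVP in the gas phase and a reaction energy of -9.8 kcal/mol in electronic energy between the separate, relaxed molecules of the two sides at M06-2X/6-311+G(d,p)//B3LYP-D3(BJ)/def2-SVP in the gas phase. The list continues with a reaction energy of -8.0 kcal/mol in electronic energy between the separate, relaxed molecules of the two sides at PBE0-D3(BJ)/def2-SVP//B3LYP-D3(BJ)/def2-SVP in the gas phase and a reaction energy of -10.5 kcal/mol in electronic energy between the separate, relaxed molecules of the two sides at ωB97X-D/def2-SVP//B3LYP-D3(BJ)/def2-SVP in the gas phase. It closes with a reaction energy of 0.2 kcal/mol in electronic energy between the separate, relaxed molecules of the two sides at ωB97X-D/def2-TZVP//B3LYP-D3(BJ)/def2-SVP in the gas phase.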